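How high is the barrier of the step `C[C:4]1=[CH:3][CH:7]=[CH:2][C@:1]1(C)[CH:8]=O>>C[C@@:4]1([CH:8]=O)[CH:3]=[CH:7][CH:2]=[C:1]1C`, and what do the bonds C8-C4 and C8-C1 look like at its transition state?

The forecaster concluded at first sight that reactant and product were the same compound. It reasoned that each side would have one ring carbon carrying a methyl and the formyl group, a neighbouring ring carbon carrying a methyl, and three unsubstituted ring carbons. The forecaster inferred from this sameness that the transition state would be symmetric. It reasoned that C8 would stand equally far from C1 and C4, and that the two partial bonds would have equal lengths. The forecaster concluded that the transition state would be central.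

For the barrier, the forecaster judged that a formyl group would be among the easier groups to walk around a cyclopentadiene. It thought that the carbonyl carbon could keep partial bonding to both ring carbons at once, and that its own pi system could accept electron density from the developing pentadienyl fragment. A bridged structure of that kind should gain stabilisation that a methyl group could not offer. The forecaster pictured each partial bond stretched past a normal single bond yet within bonding distance. The forecaster concluded that one figure would do for the barrier and one length for both partial bonds.

Now to the structures as drawn. The reactant is built on a five-membered carbon ring. C1 bears a methyl and the formyl group, and C4 bears the other methyl. The formyl carbon is C8. C2, C3 and C7 each bear one hydrogen. The double bonds of the ring in the reactant are C4-C3 and C7-C2. C1 and C4 are neighbours in the ring, joined by a single bond on both sides. In the step, C8-C1 breaks and C8-C4 forms. C1-C2 and C3-C7 rise to double bonds, and C4-C3 and C7-C2 drop to single bonds. C4 thus ends up bearing both the formyl group and a methyl, and C1 keeps its methyl on a double bond. C8 keeps its double bond to oxygen on both sides. Neither methyl moves. The ring stays five-membered on the product side.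

As drawn, from left to right, this step is a [1,5]-sigmatropic shift of an acyl group around a cyclopentadiene ring. The two sides of this step are mirror images of one molecule, which a drawing without stereo marks does not show: the step is degenerate.

Start with the bond that breaks. It begins as C8-C1 measuring 1.54 Å at the reactant end of the path. The same bond then shows C8-C1 measuring 1.87 Å at the transition state. The forecast of 2.08 Å for C8-C1 was 0.21 Å too long. The bond that forms comes in with C8-C4 measuring 1.87 Å. The forecast of 2.08 Å for C8-C4 was 0.21 Å too long. C8-C4 at the transition state, 1.87 Å, and C8-C1, 1.87 Å, are about the same. The finished bond is C8-C4 measuring 1.55 Å at the product end of the path.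

Next comes the bonding itself. Bond orders are Wiberg bond orders in the IAO basis and charges are IAO charges, at B3LYP-D3(BJ)/def2-SVP. The two contacts with C8 are C8-C4 with a bond order of 0.44 at the transition state and C8-C1 with a bond order of 0.44. The ring contributes C1-C2 with a bond order of 1.29 and C3-C7 with a bond order of 1.44. Its other pair is C4-C3 with a bond order of 1.28 and C7-C2 with a bond order of 1.44. Along the path the bonds change in one stage. C8-C4 has covered 46% of the way to its product bond order at the transition state, and C8-C1 has covered 54% of the way to its product bond order. On average the two forming and breaking bonds stand at 50% of their change in bond order. Concerning the place of the saddle point on the path, the blind forecast that the transition state would be central holds: the transition state is central.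

What remains is the height of the climb. Unless something else is named, an energy here is an electronic energy at PBE0-D3(BJ)/def2-SVP on geometries from B3LYP-D3(BJ)/def2-SVP in the gas phase, and a barrier is counted from the minimum at the reactant end of the path. The energy balance of the step is a 0.0 kcal/mol reaction energy in electronic energy between the minima at the two ends of the path at PBE0-D3(BJ)/def2-SVP//B3LYP-D3(BJ)/def2-SVP in the gas phase. Two checks on the medium come next. Going from the gas phase to the SMD (solvation model based on density) continuum model of toluene at B3LYP-D3(BJ)/def2-SVP, in electronic energy, moves the barrier, counted from the reactant at its lowest located minimum, by 0.4 kcal/mol, which counts as about the same. Going from the gas phase to the SMD (solvation model based on density) continuum model of acetonitrile at B3LYP-D3(BJ)/def2-SVP, in electronic energy, moves the barrier, counted from the reactant at its lowest located minimum, by 0.8 kcal/mol, which counts as about the same. Now the barrier itself. On the geometries optimised at B3LYP-D3(BJ)/def2-SVP, the saddle point's and those of the minima on both sides, the barrier in electronic energy above the minimum at the reactant end of the path in the gas phase comes to 13.4 kcal/mol at B3LYP-D3(BJ)/def2-SVP, 13.0 kcal/mol at B3LYP/6-31G(d), 12.7 kcal/mol at M06-2X/def2-TZVP, 14.2 kcal/mol at ωB97M-V/def2-TZVP and 11.0 kcal/mol at PBE0-D3(BJ)/def2-SVP. The blind forecast of 19.0 kcal/mol for the barrier in electronic energy above the minimum at the reactant end of the path at PBE0-D3(BJ)/def2-SVP//B3LYP-D3(BJ)/def2-SVP in the gas phase was 8.0 kcal/mol too high.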